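What sits where, from the drawing: `C/[CH:1]=[CH:5]/[CH:8]=[CH2:4].C1COC(C[CH:2]=[O:6])O1>>C[C@H:1]1[CH:5]=[CH:8][CH2:4][O:6][C@@H:2]1CC1OCCO1`. C1 carries a methyl group, and C4 is the bare methylene end of the diene. C2 is the aldehyde carbon, double-bonded to O6, and its one carbon substituent is a methylene leading to a five-membered ring with two oxygens.

As drawn, from left to right, this step is a hetero-Diels-Alder reaction of a diene with a heterodienophile.

Two bonds form, C1-C2 and C4-O6, and they close a six-membered ring in the product with O6 in it. C5-C8 rises to a double bond, while C1-C5, C8-C4 and C2-O6 drop to single bonds. The transition state here is the exo one.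

The forecaster reasoned that the aldehyde had no activation beyond its own carbonyl. The forecaster judged that the ring one methylene away barely touched the carbonyl's reactivity. The forecaster thought a carbonyl would be a reluctant partner with its strong polar pi bond. It expected a barrier above that of an activated all-carbon case. For the reaction energy the forecaster reasoned that two pi bonds would give way to two sigma bonds. It expected the new carbon-oxygen single bond to repay the lost carbonyl pi bond only in part. It expected a reaction downhill but less so than an all-carbon case.

Time for numbers: what follows is electronic energy at ωB97M-V/def2-TZVP on geometries from B3LYP-D3(BJ)/def2-SVP in the gas phase, with each barrier counted from the separated molecules, wherever nothing else is named. The calculation gives a barrier of 26.4 kcal/mol above the separated molecules, in electronic energy at ωB97M-V/def2-TZVP//B3LYP-D3(BJ)/def2-SVP in the gas phase. On the climb itself, the blind forecast of 27.0 kcal/mol for the barrier in electronic energy above the separated molecules at ωB97M-V/def2-TZVP//B3LYP-D3(BJ)/def2-SVP in the gas phase proved 0.6 kcal/mol too high, which counts as a hit.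

Same saddle point, second starting point: the path carries a barrier of 27.3 kcal/mol above the complex of the two partners, in electronic energy at ωB97M-V/def2-TZVP//B3LYP-D3(BJ)/def2-SVP in the gas phase. How far apart do the two zeros lie on the geometry's own footing? Counted from the complex of the two partners the barrier in electronic energy at B3LYP-D3(BJ)/def2-SVP in the gas phase is 3.7 kcal/mol higher than counted from the separated molecules. One caution: in a basis of this size each partner borrows the other's basis functions once the two are close, which lowers the complex and the transition state by a few kcal/mol against the separated molecules (basis-set superposition).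

Now the geometries stay fixed and the method changes. One set of structures, the saddle point and the minima on both sides as optimised at B3LYP-D3(BJ)/def2-SVP, gives a barrier in electronic energy above the separated molecules in the gas phase of 19.0 kcal/mol at B3LYP-D3(BJ)/def2-SVP, 28.6 kcal/mol at B3LYP/6-31G(d), 19.0 kcal/mol at B3LYP-D3(BJ)/6-31G(d), 24.8 kcal/mol at M06-2X/6-311+G(d,p) and 26.4 kcal/mol at ωB97M-V/def2-TZVP. Taking the shifts one by one, in electronic energy in the gas phase, the change from B3LYP-D3(BJ)/def2-SVP to B3LYP/6-31G(d)//B3LYP-D3(BJ)/def2-SVP raises the barrier, counted from the separated molecules, by 9.6 kcal/mol. Next, in electronic energy in the gas phase, the change from B3LYP-D3(BJ)/def2-SVP to B3LYP-D3(BJ)/6-31G(d)//B3LYP-D3(BJ)/def2-SVP moves the barrier, counted from the separated molecules, by 0.0 kcal/mol: the two values count as about the same. Then, in electronic energy in the gas phase, the change from B3LYP-D3(BJ)/def2-SVP to M06-2X/6-311+G(d,p)//B3LYP-D3(BJ)/def2-SVP raises the barrier, counted from the separated molecules, by 5.8 kcal/mol.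

Last come the continuum media. Acetonitrile first: going from the gas phase to a conductor-like polarizable continuum model of acetonitrile at B3LYP-D3(BJ)/def2-SVP, in electronic energy, raises the barrier, counted from the separated molecules, by 2.5 kcal/mol. Its second model: going from the gas phase to the SMD (solvation model based on density) continuum model of acetonitrile at B3LYP-D3(BJ)/def2-SVP, in electronic energy, raises the barrier, counted from the separated molecules, by 2.7 kcal/mol. Toluene next: going from the gas phase to a conductor-like polarizable continuum model of toluene at B3LYP-D3(BJ)/def2-SVP, in electronic energy, raises the barrier, counted from the separated molecules, by 1.4 kcal/mol. And its second model: going from the gas phase to the SMD (solvation model based on density) continuum model of toluene at B3LYP-D3(BJ)/def2-SVP, in electronic energy, raises the barrier, counted from the separated molecules, by 2.0 kcal/mol.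

Where does the step lead? The step delivers a reaction energy of -25.4 kcal/mol between the separate, relaxed molecules of the two sides, in electronic energy at ωB97M-V/def2-TZVP//B3LYP-D3(BJ)/def2-SVP in the gas phase. The blind forecast of -20.0 kcal/mol for the reaction energy in electronic energy between the separate, relaxed molecules of the two sides at ωB97M-V/def2-TZVP//B3LYP-D3(BJ)/def2-SVP in the gas phase proved 5.4 kcal/mol too high. The path shows a reaction energy of -19.3 kcal/mol between the minima at the two ends of the path, in electronic energy at ωB97M-V/def2-TZVP//B3LYP-D3(BJ)/def2-SVP in the gas phase. It also shows a reaction energy of -16.4 kcal/mol between the minima at the two ends of the path, in electronic energy at B3LYP-D3(BJ)/def2-SVP in the gas phase.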